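Take the structures first, as you would on the board. In `c1ccc([N+:1](=[NH:7])[NH-:2])cc1` you have a chain of three nitrogens, N7, N1 and N2. The middle one, N1, carries the phenyl ring and the formal positive charge. N7 is joined to N1 by a double bond as drawn and carries one hydrogen. N2 also carries one hydrogen, is joined to N1 by a single bond as drawn, and holds the formal negative charge. The other molecule, `C[C:4]#[C:8]C`, is a carbon-carbon triple bond between C4 and C8, with a methyl group on each of those two carbons.

What has to happen? Draw `C[C:4]1=[C:8](C)[NH:2][N:1](c2ccccc2)[NH:7]1` beside them and compare. N7 is now bonded to C4 and N2 to C8, so two new bonds form and a ring of five atoms closes, running N1, N2, C8, C4, N7. The phenyl ring is still on N1, and the methyl groups are still on C4 and C8. C4-C8 drops to a double bond, and N7-N1 drops to a single bond.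

The step drawn here, read from left to right, is a 1,3-dipolar cycloaddition of an azimine to an alkyne.

That leaves two questions for you. Where along the path does the transition state lie? And do N7-C4 and N2-C8 change together, or one after the other?

You need two conventions for the walk. Here is the first: barriers are counted from the complex of the two partners; unless something else is named they are given in electronic energy, in the gas phase, at B3LYP-D3(BJ)/def2-SVP. And the second: by bond order is meant the Wiberg bond order in the IAO basis, by charge the IAO charge.

Now walk from the reactant end to the top of the climb, and keep your eye on the two gaps, N7 to C4 and N2 to C8. At the saddle the reacting atoms form a ring of five atoms. How far along is it? The transition state lies at 44% of the stretch of the path in which the bonds change. What do the two gaps measure there? In the calculation, 44% into the stretch of the path in which the bonds change, the electronic energy at B3LYP-D3(BJ)/def2-SVP in the gas phase stands at 20.1 kcal/mol above the complex of the two partners; N7-C4 is 2.15 Å long (bond order 0.35), N2-C8 is 2.12 Å long (0.35). Judged by how far the bond changes have come, the transition state is early. Which of the two new bonds has come further at this point? At the transition state, N2-C8 and N7-C4 are about equally far along.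

How high is this saddle? The calculation puts it at a 20.1 kcal/mol barrier in electronic energy above the complex of the two partners at B3LYP-D3(BJ)/def2-SVP in the gas phase. Beside it stands a 23.8 kcal/mol barrier in electronic energy above the complex of the two partners at ωB97M-V/def2-TZVP//B3LYP-D3(BJ)/def2-SVP in the gas phase.

Now the second question, for the whole stretch. Does one of the new bonds run on alone, or do they go as a pair? Along the path N2-C8 and N7-C4 change together. For a finer look, ask where each of them passes its midpoint. N2-C8 is half changed at 56% of the stretch of the path in which the bonds change, and N7-C4 is half changed at 57% of that stretch.

Next, look at the two new bonds again, at a point past the saddle. What do you see in the ring there? On the computed path, 98% into the stretch of the path in which the bonds change, the electronic energy at B3LYP-D3(BJ)/def2-SVP in the gas phase stands at 26.0 kcal/mol below the complex of the two partners; N7-C4 is 1.56 Å long (bond order 0.97), N2-C8 is 1.52 Å long (0.98). The point at 98% of that stretch is not the path's end: its energy stands 12.7 kcal/mol above the minimum at the product end of the path. For the step as a whole the calculation finds a reaction energy of -38.7 kcal/mol in electronic energy between the minima at the two ends of the path at B3LYP-D3(BJ)/def2-SVP in the gas phase.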